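The forecaster's first thought, on seeing `C[C@H](C#N)C(N)=O` set beside `CC=C=O` and `N#CN`, was that the cyano carbon would have to pass from one neighbour to another within a single molecule. Look at the labelled reaction with me: `C[C@H:1]([C:8]#N)[C:3](=O)[NH2:2]>>C[CH:1]=[C:3]=O.N#[C:8][NH2:2]`. C1 carries a methyl group, the cyano carbon C8 and the amide carbon C3, and C3 carries the amino nitrogen N2. What has to happen? C1-C8 breaks, C3-N2 breaks, and N2-C8 forms. The reacting atoms C1, C3, N2 and C8 make up a ring of four atoms at the transition state.

How did the reasoning run from there? The forecaster reasoned that two sigma bonds would be given up while only one new one would be made. It thought that the closed arrangement around the nitrogen would add to the cost. The forecaster judged the amide nitrogen to be a poor nucleophile, since its lone pair would be shared with the carbonyl group. It reasoned that the bond from C1 to the cyano carbon should be hard to cleave. The methyl group and the cyano group were expected to give some help, but the forecaster thought that this help would change the cost only slightly. From all this the forecaster concluded that the barrier should be high.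

And the geometry? The forecaster argued that the nitrogen could reach the cyano carbon only once C1-C8 would be stretched a good way. It reasoned that C3-N2 should be lengthened as well, because the ketene would develop only as the nitrogen departs. The forecaster thought that the products would lie high in energy and that the transition state should look like them, so a late transition state was expected.

Now you can turn to the calculation, and geometry comes before energy. Take the carbon-carbon bond to the cyano group as your starting point. The optimised structures have C1-C8 measuring 1.46 Å at the reactant end of the path and C1-C8 measuring 1.69 Å at the transition state. On this distance, the forecast of 2.05 Å for C1-C8 is 0.36 Å longer than the calculated value.

What about the amide bond? Here the path begins with C3-N2 measuring 1.35 Å at the reactant end of the path, and the saddle point has C3-N2 measuring 2.01 Å at the transition state. The forecast of 1.85 Å for C3-N2 is 0.16 Å shorter than the calculated value.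

The third bond of the ring is the new one. The saddle point shows N2-C8 measuring 1.50 Å, and the path ends with N2-C8 measuring 1.34 Å at the product end of the path.

Lengths of different kinds of bond are awkward to set side by side, so you will want a common scale. A word on terms: by bond order is meant the Wiberg bond order in the IAO basis, by charge the IAO charge, at B3LYP-D3(BJ)/def2-SVP. On that scale the calculation finds a bond order of 0.84 for N2-C8 at the transition state and a bond order of 1.17 for C1-C3. For the two bonds that are given up, the bond order of C1-C8 at the transition state, 0.65, is larger than that of C3-N2, 0.40.

How far has each bond come? N2-C8 has covered 69% of the way to its product bond order at the transition state. C3-N2 has covered 68% of the way to its product bond order. C1-C8 has covered 38% of the way to its product bond order. Across the ring, the three forming and breaking bonds have made 58% of their change in bond order on average. As to where the saddle point stands between the two ends, the blind forecast that the transition state would be late does not hold: this is a central transition state.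

You may also ask about the course of the whole path. Along the path the bonds change in one stage, and along the path C1-C8 lags behind C3-N2.

That leaves the energies, and you need the convention before you read them: energies are given in electronic energy at M06-2X/def2-TZVP//B3LYP-D3(BJ)/def2-SVP in the gas phase, unless something else is named, and a barrier is counted from the minimum at the reactant end of the path. Start with the two ends of the path, where the computed result is a reaction energy in electronic energy between the minima at the two ends of the path at M06-2X/def2-TZVP//B3LYP-D3(BJ)/def2-SVP in the gas phase that comes to 41.0 kcal/mol. How high is the saddle point itself? This step has a barrier of 92.3 kcal/mol in electronic energy above the minimum at the reactant end of the path at M06-2X/def2-TZVP//B3LYP-D3(BJ)/def2-SVP in the gas phase. For the height of that climb, the blind forecast of 62.0 kcal/mol for the barrier in electronic energy above the minimum at the reactant end of the path at M06-2X/def2-TZVP//B3LYP-D3(BJ)/def2-SVP in the gas phase lies 30.3 kcal/mol under the calculated value.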